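A: How does this open chain become a ring: `CO/[C:1](=[N:9]\C)[N-:2][N+:6]#[C:5]c1cccc(F)c1>>CO[c:1]1[n:9](C)[c:5](-c2cccc(F)c2)[n:6][n:2]1`?

B: Start with C5-N9, the one bond that has to be made; the drawing shows no bond that has to break. N9 and C5 are joined through C1, N2 and N6, so a bond between them closes a ring. The ring of the product has five members. The rest is a shift of bonds already present. In one way of drawing the product, N2-C1 rises to a double bond, C1-N9 drops to a single bond, and C5-N6 goes from triple to double.

The step drawn here, read from left to right, is a ring closure of an N-imidoyl nitrile imine to a 4H-1,2,4-triazole.

Now look at what sits on these atoms. C1 carries the methoxy group as well as N2 and N9. N9 carries a methyl group. C5 carries the fluorinated phenyl ring. N2 has the formal negative charge and N6 the formal positive charge. That leaves several open questions. How close are N9 and C5 at the top of the path? How far has the new bond come by then, and what has happened to its neighbours in the ring? Does either of the two joining atoms change its charge on the way? Only then ask how high the top is, and where the step ends.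

By bond order is meant the Wiberg bond order in the IAO basis, by charge the IAO charge, at B3LYP-D3(BJ)/def2-SVP. The saddle point, with a single imaginary frequency of 191i cm-1, has C5-N9 measuring 2.46 Å at the transition state. The finished ring has C5-N9 measuring 1.39 Å at the product end of the path. How far has the new bond come? C5-N9 stands at 12% of its change in bond order at the transition state, and the calculation has a C5-N9 bond order of 0.18. The neighbouring ring bonds show an N2-C1 bond order of 1.13, a C5-N6 bond order of 2.19 and a C1-N9 bond order of 1.65. Where between reactant and product does that place the saddle point? This is an early transition state. The path has a single stage.

Now the charges on the two joining atoms. The path opens with C5 with a charge of 0.09 e at the reactant end of the path and N9 with a charge of -0.41 e. The saddle point then has C5 with a charge of 0.16 e at the transition state and N9 with a charge of -0.39 e.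

That brings us to the height. Unless the sentence names something else, read every energy as electronic energy at ωB97M-V/def2-TZVP on geometries from B3LYP-D3(BJ)/def2-SVP in the gas phase and every barrier as measured from the reactant at its lowest located minimum. The climb to the saddle point comes out as a barrier of 4.7 kcal/mol at ωB97M-V/def2-TZVP//B3LYP-D3(BJ)/def2-SVP in the gas phase, in electronic energy, above the reactant at its lowest located minimum. What does a continuum medium do to it? The barrier, counted from the reactant at its lowest located minimum, rises by 1.5 kcal/mol on the way from the gas phase into the SMD (solvation model based on density) continuum model of acetonitrile, at B3LYP-D3(BJ)/def2-SVP, in electronic energy. And where does the step end? The ring closes with a reaction energy of -59.0 kcal/mol at ωB97M-V/def2-TZVP//B3LYP-D3(BJ)/def2-SVP in the gas phase, in electronic energy, between the reactant and the product, each at its lowest located minimum.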